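Question: starting from `C1O[C@@H:7]2[CH2:5][C@@H:8]2[O:9]1`, how does the loss of C8 from the three-membered ring to give `C(O[CH:7]=[CH2:5])[O+:9]=[CH-:8]` run along its path, where does the transition state lie, and how high is the barrier?

Start with what is drawn. The reactant holds a three-membered carbon ring made of C5, C7 and C8, and this ring shares the C8-C7 edge with a five-membered ring that contains two oxygen atoms. C5 is a methylene group. C7 carries one ring oxygen, C8 carries the other, O9, and a methylene group links the two oxygens. In the product the chain is open. C5-C8 breaks and C8-C7 breaks, so C8 stays attached to O9 alone. C5-C7 rises to a double bond, whose C7 end still bears its oxygen, and C8-O9 rises to a double bond, drawn with a positive charge on O9 and a negative charge on C8.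

From these structures the forecaster reasoned that two carbon-carbon single bonds are given up for one new double bond and a carbon with too few neighbours. It expected the step to cost much energy, and it expected the barrier to lie only slightly above the energy of the product. The lone pair on O9 should soften that cost, in the forecaster's view. The forecaster argued that the oxygen on C7 could support positive character growing at C7. It therefore expected C8-C7 to give way before C5-C8. The forecaster thought that a step so costly should have a transition state close to the product, with the new double bond largely in place. It also expected a path without any pause on the way.

Now follow the path. As conventions, energies are given in electronic energy at B3LYP-D3(BJ)/def2-SVP in the gas phase, unless something else is named, and a barrier is counted from the minimum at the reactant end of the path, and bond orders are Wiberg bond orders in the IAO basis and charges are IAO charges.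

Look at the two ring bonds to C8 near the start of the stretch: 1% into the stretch of the path in which the bonds change, the electronic energy at B3LYP-D3(BJ)/def2-SVP in the gas phase stands at 21.4 kcal/mol above the minimum at the reactant end of the path; C5-C8 is 1.88 Å long (bond order 0.84), C8-C7 is 1.48 Å long (0.98).

Where is the summit? In the calculation the transition state comes at 59% of the stretch of the path in which the bonds change. On its position, the blind forecast that the transition state would be late holds: judged by how far the bond changes have come, the transition state is late.

The climb to that summit comes out as a barrier in electronic energy above the minimum at the reactant end of the path at B3LYP-D3(BJ)/def2-SVP in the gas phase that comes to 58.2 kcal/mol. A single-point energy on the same geometries yields a barrier in electronic energy above the minimum at the reactant end of the path at ωB97M-V/def2-TZVP//B3LYP-D3(BJ)/def2-SVP in the gas phase that comes to 60.9 kcal/mol. The blind forecast of 48.0 kcal/mol for the barrier in electronic energy above the minimum at the reactant end of the path at B3LYP-D3(BJ)/def2-SVP in the gas phase lies 10.2 kcal/mol under the calculated value.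

Next, look at the same two bonds beyond the summit, where C8 is leaving its carbon neighbours: 74% into the stretch of the path in which the bonds change, the electronic energy at B3LYP-D3(BJ)/def2-SVP in the gas phase stands at 57.2 kcal/mol above the minimum at the reactant end of the path; C5-C8 is 2.79 Å long (bond order 0.15), C8-C7 is 2.41 Å long (0.14).

Do the two bonds change one after the other? For the one, C5-C8 reaches half of its change at 44% of the stretch of the path in which the bonds change; for the other, C8-C7 reaches half of its change at 48% of that stretch. As for the sequence, the blind forecast that C8-C7 would change before C5-C8 along the path stays open: the calculation does not settle it.

What remains is the number of stages of the path: the forecast that the path would run in one stage holds: the path has a single stage.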